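Start with who sits where in `CC(=O)/[CH:1]=[CH:9]/[CH:5]=[CH2:7].FC(F)C[CH:4]=[O:2]>>CC(=O)[C@H:1]1[CH:9]=[CH:5][CH2:7][O:2][C@H:4]1CC(F)F`. The acetyl group hangs on C1, one end of the diene, and the other end, C7, is a plain methylene end. In the aldehyde, the carbonyl carbon C4 bears a difluoroethyl chain, with both fluorines on the chain's far carbon. Two bonds form, C1-C4 and C7-O2, so a six-membered ring closes through C9 and C5. Along the way C9-C5 rises to a double bond, while C1-C9, C5-C7 and C4-O2 each drop to a single bond.

The step drawn here, read from left to right, is a hetero-Diels-Alder reaction of a diene with a heterodienophile.

The forecaster reasoned that both partners were electron-poor. It reasoned that the acetyl group would pull density from the diene and that the difluoroethyl group would deplete the aldehyde carbonyl. The forecaster judged that pairing mismatched, and it expected no strong donor-acceptor help. With no catalyst or acid to activate the carbonyl, the step should be demanding. It also expected extra cost at the new carbon-carbon bond, which would join two substituted carbons. On the overall energy, the forecaster reasoned that two pi bonds would be traded for two sigma bonds. It expected a step that releases energy, but it thought the gain should fall short of an all-carbon case. It reasoned that the strong carbonyl pi bond would go and that the new carbon-oxygen sigma bond would be only moderately strong. The product was thought to lose the conjugation between the acetyl group and the diene.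

The saddle point in the calculation is endo, with the acetyl carbonyl s-cis to the C1-C9 double bond and the reacting atoms in a ring of six. Here the level is ωB97M-V/def2-TZVP//B3LYP-D3(BJ)/def2-SVP in the gas phase, energies are told in electronic energy and a barrier is measured from the separated molecules, save where something else is named. To reach that saddle point the partners face a 24.2 kcal/mol barrier at ωB97M-V/def2-TZVP//B3LYP-D3(BJ)/def2-SVP in the gas phase, in electronic energy, above the separated molecules. As to the height of that climb, the blind forecast of 28.0 kcal/mol for the barrier in electronic energy above the separated molecules at ωB97M-V/def2-TZVP//B3LYP-D3(BJ)/def2-SVP in the gas phase came out 3.8 kcal/mol too high.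

A synthetic chemist still has to ask which barrier is meant. Next on the ladder comes a 26.6 kcal/mol barrier at ωB97M-V/def2-TZVP//B3LYP-D3(BJ)/def2-SVP in the gas phase, in electronic energy with zero-point energy, above the separated molecules. The enthalpy of activation is the difference in enthalpy between the transition state and the separated starting molecules, the heat needed to reach the top. That rung stands at a 25.5 kcal/mol barrier at ωB97M-V/def2-TZVP//B3LYP-D3(BJ)/def2-SVP in the gas phase, in enthalpy, above the separated molecules. The step to free energy brings a 40.6 kcal/mol barrier at ωB97M-V/def2-TZVP//B3LYP-D3(BJ)/def2-SVP in the gas phase, in free energy (harmonic, 1 atm), above the separated molecules. Handling the low modes another way gives a 41.3 kcal/mol barrier at ωB97M-V/def2-TZVP//B3LYP-D3(BJ)/def2-SVP in the gas phase, in free energy (low modes after Grimme, 1 atm), above the separated molecules. Changing the standard state gives a 38.7 kcal/mol barrier at ωB97M-V/def2-TZVP//B3LYP-D3(BJ)/def2-SVP in the gas phase, in free energy (harmonic, 1 M), above the separated molecules. With both changes the figure is a 39.4 kcal/mol barrier at ωB97M-V/def2-TZVP//B3LYP-D3(BJ)/def2-SVP in the gas phase, in free energy (low modes after Grimme, 1 M), above the separated molecules.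

What does the choice of method do? The barrier in electronic energy above the separated molecules in the gas phase, always with the saddle point and the minima on both sides as optimised at B3LYP-D3(BJ)/def2-SVP, comes to 18.0 kcal/mol at B3LYP-D3(BJ)/def2-SVP, 27.7 kcal/mol at B3LYP/6-31G(d), 19.7 kcal/mol at M06-2X/6-31G(d), 16.1 kcal/mol at PBE0-D3(BJ)/def2-SVP and 24.2 kcal/mol at ωB97M-V/def2-TZVP. Starting from the level of the geometries, from B3LYP-D3(BJ)/def2-SVP to B3LYP/6-31G(d)//B3LYP-D3(BJ)/def2-SVP the barrier, counted from the separated molecules, rises by 9.7 kcal/mol; both barriers are in electronic energy in the gas phase. Against that same reference, from B3LYP-D3(BJ)/def2-SVP to M06-2X/6-31G(d)//B3LYP-D3(BJ)/def2-SVP the barrier, counted from the separated molecules, rises by 1.7 kcal/mol; both barriers are in electronic energy in the gas phase. The third comparison is this: from B3LYP-D3(BJ)/def2-SVP to PBE0-D3(BJ)/def2-SVP//B3LYP-D3(BJ)/def2-SVP the barrier, counted from the separated molecules, falls by 1.9 kcal/mol; both barriers are in electronic energy in the gas phase.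

Where does the step lead? The path shows a reaction energy of -10.8 kcal/mol at B3LYP-D3(BJ)/def2-SVP in the gas phase, in electronic energy, between the minima at the two ends of the path. It also shows a reaction energy of -14.2 kcal/mol at ωB97M-V/def2-TZVP//B3LYP-D3(BJ)/def2-SVP in the gas phase, in electronic energy, between the minima at the two ends of the path. The two sides stand at a reaction energy of -26.6 kcal/mol at ωB97M-V/def2-TZVP//B3LYP-D3(BJ)/def2-SVP in the gas phase, in electronic energy, between the separate, relaxed molecules of the two sides. The blind forecast of -18.0 kcal/mol for the reaction energy in electronic energy between the separate, relaxed molecules of the two sides at ωB97M-V/def2-TZVP//B3LYP-D3(BJ)/def2-SVP in the gas phase came out 8.6 kcal/mol too high.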